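`C[C:10](=[O:6])[C:1](c1cccnc1)=[C:7]=[O:2].CO[C:5]#[CH:3]>>CO[c:5]1[o:6][c:10](C)[c:1](-c2cccnc2)[c:7](=[O:2])[cH:3]1`

`C[C:10](=[O:6])[C:1](C1OCCO1)=[C:7]=[O:2].CO[C:5]#[CH:3]>>CO[c:5]1[o:6][c:10](C)[c:1](C2OCCO2)[c:7](=[O:2])[cH:3]1`

Read from left to right, both reactions drawn here are of one class: each is a [4+2] cycloaddition of an alpha-oxoketene with an alkyne to a 4H-pyran-4-one.

The 3-pyridyl member and the 1,3-dioxolan-2-yl member share one alkyne and one reacting skeleton. The alkyne is methoxyacetylene: C5 carries the methoxy group and C3 carries hydrogen. In each ketene partner, C1 is double-bonded to C7, and C7 is double-bonded to O2. C1 is also bonded to the carbonyl carbon C10, which carries a methyl group and the carbonyl oxygen O6.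

In both reactions two bonds form, O6-C5 and C7-C3, and no bond breaks. O6-C10 drops to a single bond, C1-C7 drops to a single bond, and C10-C1 rises to a double bond. The triple bond C5-C3 becomes a double bond of the new ring.

The one group that differs stands on C1. In the 3-pyridyl member it is a pyridine ring, joined through a ring carbon one atom removed from the ring nitrogen. In the 1,3-dioxolan-2-yl member it is a five-membered ring with two oxygens, joined through the carbon between them. C1 forms neither new bond, and it is directly bonded to C7, which forms one.

Each product is a pyranone, a six-membered ring with one ring oxygen. In it, C5 bears the methoxy group, C10 the methyl group, C7 the ketone oxygen O2, C3 a hydrogen, and C1 the varied group.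

Gaps of 1.0 kcal/mol or less are left uncalled; the two barriers have one kind of zero: the separated molecules; all barriers here are electronic energies in the gas phase; the geometries come from B3LYP-D3(BJ)/def2-SVP for both levels.

The barriers at M06-2X/def2-TZVP are 12.0 kcal/mol for the 3-pyridyl member and 12.0 kcal/mol for the 1,3-dioxolan-2-yl member, alike to the tenth and so too close to call.

At ωB97M-V/def2-TZVP the barrier is 11.0 kcal/mol for the 3-pyridyl member and 12.1 kcal/mol for the 1,3-dioxolan-2-yl member; between the two lies a gap of 1.1 kcal/mol, the 3-pyridyl member being the lower.

The 3-pyridyl member's barrier moves by -1.0 kcal/mol from M06-2X/def2-TZVP to ωB97M-V/def2-TZVP, the 1,3-dioxolan-2-yl member's by +0.1 kcal/mol; the 1,3-dioxolan-2-yl member's barrier less the 3-pyridyl member's makes a gap of 0.0 kcal/mol before the change and of +1.1 kcal/mol after, a move of 1.1 kcal/mol.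

Across 333 counted pairs of 229 reactions in this class, the sizes of the moves have these medians: 0.9 kcal/mol for a barrier, 0.3 kcal/mol for a gap; for eight of ten gaps the move is 0.5 kcal/mol or less; the order that is called at M06-2X/def2-TZVP, in 231 pairs, stands at ωB97M-V/def2-TZVP in 212, is turned round in none and is too close to call in 19; this pair is one of those counted.

Turning to a further pair of the class, the gap at ωB97M-V/def2-TZVP is usually found within 0.5 kcal/mol of the gap at M06-2X/def2-TZVP; against a gap's 0.3 kcal/mol, a barrier's own median move is 0.9 kcal/mol: twice as much or more; these numbers are on the change of level alone, not on how true either level is.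

Worked on this pair: a move of 1.1 kcal/mol, beyond the 0.5 kcal/mol that eight of ten keep; and an order that cannot be called at M06-2X/def2-TZVP is called at ωB97M-V/def2-TZVP: the lower barrier is the 3-pyridyl member's.

How often such an estimate holds was counted on some computed cases of the class; for further cases it may hold less often.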